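`Fc1cccc([C:4]#[N+:3][S-:9])c1.CS[CH:7]=[CH2:2]>>CS[C@@H:7]1[C:4](c2cccc(F)c2)=[N:3][S:9][CH2:2]1`

`[CH:4]#[N+:3][S-:9].CS[CH:7]=[CH2:2]>>CS[C@H:7]1[CH:4]=[N:3][S:9][CH2:2]1`

Each of the two reactions drawn here, read from left to right, is a 1,3-dipolar cycloaddition of a nitrile sulfide to an alkene.

One group is changed between the two drawings: the 3-fluorophenyl member has a 3-fluorophenyl ring on C4, and the hydrogen member has a hydrogen there. In each member the nitrile sulfide is a chain of three atoms, C4, N3 and S9, with a triple bond from C4 to N3, a formal positive charge on N3 and a formal negative charge on S9. The alkene is the same molecule in both members: a two-carbon double bond, C7-C2, with a methylthio group on C7 and a methylene end at C2. Two bonds form, C4-C7 and S9-C2, and none of the drawn bonds breaks. C7-C2 drops to a single bond, and C4-N3 is drawn as a double bond in the product. C4 is one end of the new C4-C7 bond, so the changed group sits directly on an atom that takes part in the bond making. In the 3-fluorophenyl member the fluorine stands on the meta position of that ring. The product of each member is a neutral five-membered ring of C4, N3, S9, C2 and C7, with the methylthio group on C7 and the changed group on C4.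

Two barriers that lie 1.0 kcal/mol or less apart count as too close to call; each structure is the one optimised at B3LYP-D3(BJ)/def2-SVP, whatever the level of its energy; the numbers compared are electronic energies in the gas phase; the zero of both barriers is the separated molecules. The barriers at B3LYP/def2-SVP are 17.1 kcal/mol for the 3-fluorophenyl member and 13.4 kcal/mol for the hydrogen member; between the two lies a gap of 3.7 kcal/mol, the hydrogen member being the lower. At B3LYP-D3(BJ)/def2-SVP, the 3-fluorophenyl member has a barrier of 5.8 kcal/mol and the hydrogen member one of 5.9 kcal/mol: the two lie 0.1 kcal/mol apart, too close to call. With the change of level the 3-fluorophenyl member's barrier moves by -11.3 kcal/mol and the hydrogen member's by -7.5 kcal/mol; with its sign, as the hydrogen member's barrier less the 3-fluorophenyl member's, the gap reads -3.7 kcal/mol and then +0.1 kcal/mol: a move of 3.8 kcal/mol. Across 522 counted pairs of 364 reactions in this class, the same change of level moves a barrier by 9.3 kcal/mol in the median and a pair's gap by 0.6 kcal/mol, sizes without sign; eight of ten gaps move by 1.8 kcal/mol or less; the order that is called at B3LYP/def2-SVP, in 317 pairs, stands at B3LYP-D3(BJ)/def2-SVP in 227, is turned round in 8 and is too close to call in 82; this pair is one of those counted. For a further pair of this class, what the gap is at B3LYP/def2-SVP serves as the estimate at B3LYP-D3(BJ)/def2-SVP, and eight of ten stay within 1.8 kcal/mol of that; the barriers themselves move at least twice as far: 9.3 kcal/mol in the median against 0.6 kcal/mol; how true either level is lies outside these numbers. The gap of this pair moves by 3.8 kcal/mol, which lies beyond the 1.8 kcal/mol that covers eight cases of ten; the hydrogen member has the lower barrier at B3LYP/def2-SVP; at B3LYP-D3(BJ)/def2-SVP the two are too close to call.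

How often such an estimate holds was counted on some computed cases of the class; for further cases it may hold less often.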